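I start with the drawing: `COC[C:1]1=[CH:4][CH:8]=[CH:6][S:5][C:9]1(C)C>>COC[C:1](/[CH:4]=[CH:8]\[CH:6]=[S:5])=[C:9](C)C`. C9 carries two methyl groups and sits between S5 and C1. C1 carries the methoxymethyl group. C4, C8 and C6 each carry one hydrogen. The reactant is a six-membered ring with one sulfur in it. The product has no ring.

I read off the changes now. S5-C9 breaks, and it is the one bond drawn as breaking. C9-C1 rises to a double bond. C4-C8 rises to a double bond. S5-C6 rises to a double bond. C1-C4 drops to a single bond. C8-C6 drops to a single bond. The methoxymethyl group stays on C1, and the two methyl groups stay on C9.

The step drawn here, read from left to right, is a six-electron ring opening of a 2H-thiopyran, in which the bond from sulfur to the saturated ring carbon breaks, to an open-chain thiocarbonyl compound with a cis middle double bond.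

I have the bonds, and I want the energies. The saddle point and the minima on both sides were optimised at B3LYP-D3(BJ)/def2-SVP. Every other level I use is a single point on those structures. I put my questions plainly. How high is the barrier at the geometry's own level? How far does that number move at each other level? I take the levels one change at a time, basis set and functional each in turn. Unless the sentence names something else, read every energy as electronic energy at B3LYP-D3(BJ)/def2-SVP in the gas phase and every barrier as measured from the reactant at its lowest located minimum.

I begin with the level that keeps the basis set. From B3LYP-D3(BJ)/def2-SVP to B3LYP/def2-SVP//B3LYP-D3(BJ)/def2-SVP the barrier, counted from the reactant at its lowest located minimum, moves by 0.8 kcal/mol: the two values count as about the same; both barriers are in electronic energy in the gas phase. Now I change the basis set. From B3LYP-D3(BJ)/def2-SVP to B3LYP-D3(BJ)/6-31G(d)//B3LYP-D3(BJ)/def2-SVP the barrier, counted from the reactant at its lowest located minimum, moves by 0.9 kcal/mol: the two values count as about the same; both barriers are in electronic energy in the gas phase. Now I change the functional as well. From B3LYP-D3(BJ)/def2-SVP to M06-2X/6-31G(d)//B3LYP-D3(BJ)/def2-SVP the barrier, counted from the reactant at its lowest located minimum, rises by 6.0 kcal/mol; both barriers are in electronic energy in the gas phase.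

That settles the shifts. I move on to the barriers themselves, in the same order, with the geometry's own level at the head. Keeping the structures of the saddle point and of the minima on both sides as B3LYP-D3(BJ)/def2-SVP gave them, the barrier in electronic energy above the reactant at its lowest located minimum in the gas phase is 24.7 kcal/mol at B3LYP-D3(BJ)/def2-SVP, 23.9 kcal/mol at B3LYP/def2-SVP, 23.8 kcal/mol at B3LYP-D3(BJ)/6-31G(d) and 30.7 kcal/mol at M06-2X/6-31G(d).

I turn to the other end of the path. The open chain now ends in the thiocarbonyl group at C6. What separates it from the ring at each level? I keep my order. The calculation has a reaction energy that comes to 18.7 kcal/mol between the reactant and the product, each at its lowest located minimum, in electronic energy at B3LYP-D3(BJ)/def2-SVP in the gas phase. I write down beside it a reaction energy that comes to 15.4 kcal/mol between the reactant and the product, each at its lowest located minimum, in electronic energy at B3LYP/def2-SVP//B3LYP-D3(BJ)/def2-SVP in the gas phase. The change of basis set brings a reaction energy that comes to 16.3 kcal/mol between the reactant and the product, each at its lowest located minimum, in electronic energy at B3LYP-D3(BJ)/6-31G(d)//B3LYP-D3(BJ)/def2-SVP in the gas phase. Closing my list stands a reaction energy that comes to 20.6 kcal/mol between the reactant and the product, each at its lowest located minimum, in electronic energy at M06-2X/6-31G(d)//B3LYP-D3(BJ)/def2-SVP in the gas phase.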